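The bonds to be made and broken are read from `C/[N:3]=[CH:2]/[C:9](F)=[N+:1]=[N-:7]>>C[n:3]1[cH:2][c:9](F)[n:1][n:7]1`: one bond, N3-N7, has to be made, and none has to be broken outright. N3 is the imine nitrogen, double-bonded to C2 and carrying the methyl group. C2 carries one hydrogen and is singly bonded to C9. C9 bears the fluorine and is the carbon of the diazo group, in which N1 is the central nitrogen with a formal plus charge and N7 the terminal nitrogen with a formal minus charge. The five atoms N3, C2, C9, N1 and N7 thus form an open chain whose two ends are N3 and N7. Joining these ends closes a five-membered ring, so the chain becomes a triazole with its three nitrogens adjacent, in the sequence N3, N7, N1 around the ring. The methyl group stays on N3, the hydrogen on C2 and the fluorine on C9. No atom enters or leaves, so reactant and product are isomers. The formal charges of the diazo group are gone in the product, which is drawn neutral. C2-C9, a single bond in the reactant as drawn, gains double-bond character in the ring, and N3-C2 and C9-N1 drop to single bonds in the same step. What remains to be asked is how high the barrier on the way from the open chain to the ring stands. No structure was relaxed in a solvent: each number there rests on single points at the gas-phase geometries and is set against the gas phase; energies are electronic, at B3LYP-D3(BJ)/def2-SVP, the barrier counted from the minimum at the reactant end of the path; 0.5 kcal/mol or less counts as about the same. The calculation gives this ring closure a barrier of 6.0 kcal/mol in the gas phase. In acetonitrile the conductor-like model lowers the barrier by 0.1 kcal/mol and SMD lowers it by 0.7 kcal/mol: the first counts as about the same as in the gas phase. In toluene the conductor-like model leaves the barrier unchanged to the tenth of a kcal/mol and SMD lowers it by 0.6 kcal/mol: the first counts as about the same as in the gas phase. Between the two solvents in the conductor-like model the barrier differs by 0.1 kcal/mol, which counts as about the same. By charge is meant the IAO charge. The labelled atoms are the imine nitrogen N3, the imine carbon C2, the diazo carbon C9 and the diazo nitrogens N1 and N7; at them N3-N7 forms, C2-C9 gains double-bond character, N3-C2 and C9-N1 drop to single bonds and the order of N1-N7 goes down. At the transition state the labelled atoms bear about as much charge, signs aside, as at the reactant end of the path. Take 100 steps computed alike whose labelled atoms bear about as much charge, signs aside, at the transition state: acetonitrile in the conductor-like model lowers the barrier in 51 of them, leaves it about the same in 33 and raises it in 16; this step is among the 33 with about the same barrier; in SMD acetonitrile lowers this step's barrier.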